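Take the bonds in `C[C@H:2]1[CH2:9][C:6](C2CCC2)=[N:5]1>>C/[CH:2]=[N:5]\[C:6](C1CCC1)=[CH2:9]`: C9-C2 breaks, C9-C6 rises to a double bond, N5-C2 rises to a double bond, and C6-N5 drops to a single bond. As drawn, from left to right, this step is a four-electron ring opening of a 1-azetine. The ring atoms are C2, C9, C6 and N5. C2 carries a methyl group and a hydrogen, C9 is a methylene, and C6 carries the cyclobutyl group, whose own ring holds none of these four bonds.

Several things need settling before any energy is quoted. How far has C9-C2 stretched at the saddle point? Have the other three bonds moved by a like amount, or does the break run on its own? Does charge gather on either end of the breaking bond? Is there one passage from reactant to product, or a stop on the way?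

The calculation locates the saddle point with a single imaginary frequency of 660i cm-1. The bond being broken starts out with a C9-C2 distance of 1.56 Å at the reactant end of the path, and the saddle point has a C9-C2 distance of 2.16 Å at the transition state. A distance alone leaves the progress of the bonding open, and a measure of bonding comes next. Bond orders are Wiberg bond orders in the IAO basis and charges are IAO charges, at B3LYP-D3(BJ)/def2-SVP. C9-C2 has made 46% of its change in bond order at the transition state, with a bond order of 0.55 for C9-C2. The three remaining bonds come out with a bond order of 1.33 for C9-C6, a bond order of 1.35 for N5-C2 and a bond order of 1.52 for C6-N5.

Charge needs a comparison along the path, at both ends of the breaking bond. The path starts with a charge of -0.30 e on C9 at the reactant end of the path and a charge of 0.03 e on C2. Next along it come a charge of -0.38 e on C9 at the transition state and a charge of 0.08 e on C2.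

Where does this structure stand between reactant and product? The saddle point is central, and the path has a single stage.

How high is the climb, then? Barriers are counted from the reactant at its lowest located minimum; unless something else is named they are given in electronic energy, in the gas phase, at ωB97X-D/def2-SVP//B3LYP-D3(BJ)/def2-SVP. The calculation gives a barrier in electronic energy above the reactant at its lowest located minimum at ωB97X-D/def2-SVP//B3LYP-D3(BJ)/def2-SVP in the gas phase that comes to 44.1 kcal/mol. Where does the step end? It ends, in the calculation, with a reaction energy of 0.9 kcal/mol in electronic energy between the separate, relaxed molecules of the two sides at ωB97X-D/def2-SVP//B3LYP-D3(BJ)/def2-SVP in the gas phase.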